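The bonds to be made and broken are named by the atom labels of the reaction as drawn: `C/[N:8]=[C:6](\c1ccco1)[O:2][c:9]1ccccc1>>C[N:8]([C:6](c1ccco1)=[O:2])[c:9]1ccccc1`. As drawn, from left to right, this step is a Chapman rearrangement. C9-N8 forms and C9-O2 breaks. Two further bonds join the same pairs of atoms on both sides of the reaction and differ in order: O2-C6 rises to a double bond, and C6-N8 drops to a single bond.

The reactant is an aryl imidate, and the reaction as drawn has this one molecule on its left side, with no second partner. Its reacting atoms form an open chain of four: C9, O2, C6 and N8, with C9 and N8 at the two ends and no bond between them. C6 carries three substituents: O2, N8 and a furan ring. That five-membered ring holds one oxygen, and C6 is attached to the ring carbon next to this oxygen. O2 bridges C6 and C9. C9 is the carbon through which a six-membered phenyl ring is attached. N8 is doubly bonded to C6 and carries a methyl group as its one further substituent. Across this double bond, as drawn, the methyl group stands on the same side as the furan ring, and O2 stands on the opposite side. Each structure is neutral, with no formal charge on any atom. The furan ring, the phenyl ring and the methyl group each keep all of their own bonds.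

New in the product is the bond from N8 to the phenyl ring, along with a carbonyl group at C6. N8 now bears the methyl group, the phenyl ring and C6, as the nitrogen of a tertiary amide, and O2 is bonded to C6 alone.

Counted from the reactant at its lowest located minimum; in this class one molecule passes through the saddle point; all at B3LYP-D3(BJ)/def2-SVP, geometries and harmonic frequencies too, as an ideal gas at 298.15 K and 1 atm. The Gibbs free energy of activation is the electronic barrier plus the changes in zero-point energy and thermal enthalpy, plus the entropy term, which is minus the temperature times the change in entropy. The barrier goes from 40.2 kcal/mol in electronic energy to 39.3 kcal/mol in free energy: by -0.9 kcal/mol. 127 reactions counted for the class: a median correction of -1.0 kcal/mol, four in five between -1.7 kcal/mol and -0.5 kcal/mol; here it lies inside that range. For a further reaction of the class: its electronic barrier less 1.0 kcal/mol, margin 0.7 kcal/mol: enough in at least four of five counted reactions. Here: 40.2 kcal/mol less 1.0 kcal/mol leaves 39.2 kcal/mol, against 39.3 kcal/mol computed: 0.1 kcal/mol apart, inside the margin.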